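`[CH:4]#[N+:8][CH2-:3].CS[CH:2]=[CH2:6]`

Notes to self, reading straight off the drawing. One substituent sits on the reacting atoms: the methylthio group, whose sulfur is attached directly to C2 of methyl vinyl sulfide, `CS[CH:2]=[CH2:6]`. C6, the other end of that double bond, is a plain methylene end with two hydrogens, and C2 carries one hydrogen beside the sulfur. The methyl group stays one atom away from C2, on the sulfur.

The other molecule, `[CH:4]#[N+:8][CH2-:3]`, has hydrogens as its only substituents. It is a chain of three heavy atoms. C4 carries one hydrogen and is triple-bonded to N8, N8 has the formal plus charge, and C3 is a methylene carbon with the formal minus charge. Its two charges cancel, so the molecule is neutral overall.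

The whole change as drawn: `[CH:4]#[N+:8][CH2-:3].CS[CH:2]=[CH2:6]>>CS[C@@H:2]1[CH2:3][N:8]=[CH:4][CH2:6]1`. In the same step, C4-C6 forms, joining the hydrogen-bearing end of the chain to the methylene end of the vinyl group, and C3-C2 forms, joining the chain's methylene end to the carbon that bears sulfur. C6-C2 drops to a single bond. Nothing breaks as drawn.

The chain brings three atoms and the vinyl group brings two, so the product is a five-membered ring of four carbons and one nitrogen, with no formal charges left: `CS[C@@H:2]1[CH2:3][N:8]=[CH:4][CH2:6]1`. In it, the methylthio group is still on C2, now a ring carbon and a stereocentre, drawn as one configuration. C2 has a ring methylene on each side: C3, which leads on to N8, and C6, which leads on to C4. C4 keeps its one hydrogen and is doubly bonded to N8, so the ring's one double bond lies opposite the sulfur-bearing carbon.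

As drawn, this reaction is a 1,3-dipolar cycloaddition of a nitrile ylide to an alkene; a card of that class is counted over 30 such reactions that we have computed ourselves, each with a path that joins its two ends; all of them are computed here along the path that bonds the substituted carbon of the alkene to the ylide carbon of the dipole, and pair a nitrile ylide with a 1,1-disubstituted alkene or a monosubstituted alkene. A barrier counts from the separated molecules; all energies are electronic, at ωB97M-V/def2-TZVP//B3LYP-D3(BJ)/def2-SVP in the gas phase. The card's median barrier is 5.5 kcal/mol, and eight of ten of its barriers lie between -1.1 kcal/mol and 11.5 kcal/mol. The card's test on itself: each member is left out in turn and given the median of the others; the mean absolute error is 4.8 kcal/mol, and 17% of the estimates lie within two kcal/mol. This reaction's own estimate, made without it, is 5.0 kcal/mol. Computed for this reaction itself, the barrier is 10.2 kcal/mol. Against the card's middle eight tenths this barrier lies inside the span. The estimate is 5.2 kcal/mol too low; this miss is about as large as the card's mean error, 4.8 kcal/mol. At the saddle point, C4-C6: between 2.30 Å and 2.39 Å in eight of ten of the card's reactions, 2.34 Å by the card's estimate, 2.34 Å in the calculation; C3-C2: between 2.47 Å and 2.79 Å in eight of ten of the card's reactions, 2.59 Å by the card's estimate, 2.46 Å in the calculation. As judged by how far its bonds have changed, the saddle point is early.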